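`CC[C:5](C)=[C:9]=O.O=[C:3]=[CH:1]Br`

The bonds to make are C5-C3 and C9-C1, and you read them off `CC[C:5](C)=[C:9]=O.O=[C:3]=[CH:1]Br>>CC[C@@:5]1(C)[C:9](=O)[C@@H:1](Br)[C:3]1=O`. As drawn, from left to right, this step is a [2+2] cycloaddition of two ketenes to a cyclobutane-1,3-dione.

Which molecule brings what? On the left stands `CC[C:5](C)=[C:9]=O`, a ketene whose C5 carries an ethyl group and a methyl group and is double-bonded to C9, and C9 in turn is double-bonded to its oxygen. Beside it stands `O=[C:3]=[CH:1]Br`, the other ketene, in which C1 carries one hydrogen and one bromine and is double-bonded to C3, with C3 double-bonded to its oxygen. Does any bond have to break outright? None does: nothing leaves, and every atom of both molecules ends up in the product. The change lies in the two carbon-carbon double bonds: C5-C9 drops to a single bond, and C1-C3 drops to a single bond. Now look at who pairs with whom. C5, the carbon with the two alkyl groups, joins C3, the carbonyl carbon of the other ketene. C9, its own carbonyl carbon, joins C1, the carbon with the bromine. What is new in `CC[C@:5]1(C)[C:3](=O)[C@H:1](Br)[C:9]1=O`? A ring of four carbons, running C5, C9, C1, C3, closed by the two new bonds. C5 now bears its ethyl and methyl groups beside two ring bonds, C1 bears hydrogen and bromine beside two ring bonds, and C9 and C3 are ketone carbons that stand opposite each other in the ring.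

Both barriers are electronic energies in the gas phase, counted from the separated molecules, on geometries from B3LYP-D3(BJ)/def2-SVP. The barrier of this step: 11.8 kcal/mol at B3LYP/def2-SVP; 4.5 kcal/mol at B3LYP-D3(BJ)/def2-SVP; the move, -7.3 kcal/mol. Of its class 99 steps are computed alike: for them that move has a median of -6.1 kcal/mol, and eight of ten lie between -8.0 kcal/mol and -4.8 kcal/mol: this step lies inside that span. What to allow for on a next step of this class computed alike: 1.9 kcal/mol around the barrier at B3LYP/def2-SVP with the class's median added, as in eight of ten or more of these steps. Held against this step: the sum, 5.7 kcal/mol, lies 1.2 kcal/mol from the barrier at B3LYP-D3(BJ)/def2-SVP, 4.5 kcal/mol: inside the allowance.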